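Look at the two partners as drawn. In `CC[C:1]#[N+:9][CH2-:6]` an ethyl group sits on C1, and N9 links C1 to the methylene end C6. C6 carries the formal negative charge and N9 the formal positive one. In `C/[CH:5]=[CH:7]/C1OCCO1` the double bond joins C5 and C7: C5 bears a methyl group, and C7 bears a five-membered ring with two oxygens. You have two carbon ends on one partner and two different alkene carbons on the other. In how many ways can they pair up?

In two. Path 2 is drawn as `CC[C:1]#[N+:9][CH2-:6].C/[CH:5]=[CH:7]/C1OCCO1>>CC[C:1]1=[N:9][CH2:6][C@@H:5](C)[C@@H:7]1C1OCCO1`: C1-C7 forms and C6-C5 forms. The carbon with the ring ends up bonded to the carbon with the ethyl group, and the carbon with the methyl group ends up bonded to the methylene carbon. Path 1 is drawn as `CC[C:1]#[N+:9][CH2-:6].C/[CH:5]=[CH:7]/C1OCCO1>>CC[C:1]1=[N:9][CH2:6][C@H:7](C2OCCO2)[C@H:5]1C`: C1-C5 forms and C6-C7 forms, the crossed pairing. Each product holds a new five-membered ring, and on both paths C7-C5 drops to a single bond and C1-N9 drops from a triple to a double bond.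

That leaves you with open questions. How far have the new bonds come at each saddle point? How high is each barrier? And where do the two paths differ?

Before you read any geometry, one convention: the bond orders are of Wiberg's kind, in the IAO basis and the charges are IAO charges, at B3LYP-D3(BJ)/def2-SVP. Take path 2. The optimised structure has lengths of 2.44 Å for C1-C7 and 2.54 Å for C6-C5 at the transition state of path 2. Which of its two new bonds has come further? At the transition state of path 2, C6-C5 and C1-C7 are about equally far along. Now turn to path 1, with lengths of 2.41 Å for C1-C5 and 2.53 Å for C6-C7 at the transition state of path 1. And the same question here? At the transition state of path 1, C1-C5 and C6-C7 are about equally far along. How far along the whole reaction do these structures stand? The transition state is early in both paths.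

Now for the energies. What follows is electronic energy at ωB97M-V/def2-TZVP on geometries from B3LYP-D3(BJ)/def2-SVP in the gas phase, with each barrier counted from the separated molecules, wherever nothing else is named. Setting the two paths side by side from their common start, the barrier in electronic energy above the separated molecules at ωB97M-V/def2-TZVP//B3LYP-D3(BJ)/def2-SVP in the gas phase on path 1, 5.4 kcal/mol, and that on path 2, 4.9 kcal/mol, are about the same. Written as a gap, the barrier in electronic energy above the separated molecules at ωB97M-V/def2-TZVP//B3LYP-D3(BJ)/def2-SVP in the gas phase of path 2 and that of path 1 lie 0.5 kcal/mol apart, which counts as about the same. Can you name a path from that? Path 2 and path 1 lie too close to name a winner. Turning to the products, the reaction energy in electronic energy between the separate, relaxed molecules of the two sides at ωB97M-V/def2-TZVP//B3LYP-D3(BJ)/def2-SVP in the gas phase on path 1, -80.0 kcal/mol, and that on path 2, -79.1 kcal/mol, are about the same.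

What, then, tells the two transition states apart? Look again at the two carbon ends of `[CH2-:6][N+:9]#[C:1]CC`. Take the carbon with the ethyl group: the charge on C1 at the transition state of path 2, 0.07 e, is more positive than that at the transition state of path 1, 0.03 e. And at the methylene end, the charge on C6 at the transition state of path 2, -0.28 e, is more negative than that at the transition state of path 1, -0.24 e.

For a last comparison of the two barriers, the barrier in electronic energy above the separated molecules at B3LYP-D3(BJ)/def2-SVP in the gas phase on path 1, 2.6 kcal/mol, and that on path 2, 1.9 kcal/mol, are about the same.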